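What happens to the atoms in this step, and what does its barrier come to?

Begin with the groups that sit on the reacting atoms, as drawn in `Cc1cc[c:1]([O:5]/[CH:8]=[N:4]/C)nc1>>Cc1cc[c:1]([N:4](C)[CH:8]=[O:5])nc1`.

As drawn, from left to right, this step is a Chapman rearrangement.

The reactant, `C/[N:4]=[CH:8]/[O:5][c:1]1ccc(C)cn1`, is a pyridine ring carrying a short open chain. The ring has six members, five carbons and one nitrogen, and a methyl group stands on the ring carbon para to C1. C1 is a ring carbon with three neighbours: the ring nitrogen on one side, a ring carbon bearing hydrogen on the other, and O5 outside the ring. O5 has two neighbours, C1 and C8. C8 bears one hydrogen and is joined to N4 by a double bond. N4 carries a methyl group and has no hydrogen. Read along the chain, the reacting atoms run C1, O5, C8, N4, and N4 is its open end, with C1 and N4 unbonded in the drawn reactant.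

Now compare the two sides of the arrow, bond by bond. Four bonds change among these atoms. The C1-N4 bond forms, and the C1-O5 bond breaks. The O5-C8 bond rises to a double bond, and the C8-N4 bond drops to a single bond. The ring nitrogen, the hydrogen on C8 and both methyl groups keep their bonds on both sides, and the two molecules are isomers.

The product, `Cc1cc[c:1]([N:4](C)[CH:8]=[O:5])nc1`, is a formamide. C1 now bears N4 in place of O5, N4 bears the pyridine ring, its methyl group and C8, and C8 bears one hydrogen and the doubly bonded O5, which is now a terminal oxygen.

Both barriers count from the reactant at its lowest located minimum, at B3LYP-D3(BJ)/def2-SVP, with geometries and harmonic frequencies of that level, as an ideal gas at 298.15 K and 1 atm; in this class one molecule passes through the saddle point.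

A Gibbs free energy of activation adds to the electronic barrier the changes in zero-point energy, thermal enthalpy and, times minus the temperature, entropy.

A correction of -1.1 kcal/mol leads from 40.7 kcal/mol in electronic energy to 39.6 kcal/mol in free energy.

In the 127 reactions counted for this class the median correction is -1.0 kcal/mol, four in five from -1.7 kcal/mol to -0.5 kcal/mol; here it lies inside that range.

What to try on a further reaction of the class: take off 1.0 kcal/mol, allow a margin of 0.7 kcal/mol; at least four cases in five stayed inside that.

For this reaction the median correction gives 39.7 kcal/mol, the computed barrier 39.6 kcal/mol: a gap of 0.1 kcal/mol, inside the margin.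

How often such an estimate holds was counted on some computed cases of the class; for further cases it may hold less often.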